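`FC(F)(F)/[CH:9]=[CH:7]/[CH2:2][B:5]1OCCO1`

The boron in the starting material sits in a five-membered ring with two oxygen atoms. B5 hangs on the methylene end C2. C2 is joined to C7, C7 carries a double bond to C9, and C9 bears the trifluoromethyl group. The step as drawn is `FC(F)(F)/[CH:9]=[CH:7]/[CH2:2][B:5]1OCCO1>>FC(F)(F)[C@H:9]([CH:7]=[CH2:2])[B:5]1OCCO1`. As drawn, from left to right, this step is a 1,3-borotropic shift of an allylboron compound. B5-C9 forms and B5-C2 breaks, while C2-C7 rises to a double bond and C7-C9 drops to a single bond.

The forecaster pictured one concerted move with B5 bridging C2 and C9 at once. The forecaster reasoned that the two ring oxygens would feed electron density into boron and blunt its pull on the allyl unit. The trifluoromethyl group should also raise the cost, since it would draw electron density from the carbon that must accept boron. The forecaster concluded that both effects would add to the barrier. On the overall balance, the forecaster reasoned that trading the internal double bond for a terminal vinyl group would cost energy. Boron beside the trifluoromethyl group was thought to bring no gain. Moving that group from an alkene carbon to a saturated carbon should give a small gain back. The forecaster judged that the branched product would end up on the uphill side.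

Energies are given in electronic energy at ωB97M-V/def2-TZVP//B3LYP-D3(BJ)/def2-SVP in the gas phase, unless something else is named, and a barrier is counted from the reactant at its lowest located minimum. The climb in this step comes out as a barrier of 41.6 kcal/mol in electronic energy above the reactant at its lowest located minimum at ωB97M-V/def2-TZVP//B3LYP-D3(BJ)/def2-SVP in the gas phase. The blind forecast of 36.0 kcal/mol for the barrier in electronic energy above the reactant at its lowest located minimum at ωB97M-V/def2-TZVP//B3LYP-D3(BJ)/def2-SVP in the gas phase lies 5.6 kcal/mol under the calculated value.

Next comes the same saddle point in other kinds of energy. Adding the zero-point term gives a barrier of 40.6 kcal/mol in electronic energy with zero-point energy above the reactant at its lowest located minimum at ωB97M-V/def2-TZVP//B3LYP-D3(BJ)/def2-SVP in the gas phase. The enthalpy version is a barrier of 39.9 kcal/mol in enthalpy above the reactant at its lowest located minimum at ωB97M-V/def2-TZVP//B3LYP-D3(BJ)/def2-SVP in the gas phase. The free energy of activation is the free-energy difference between the saddle point and the reactant, the quantity that goes into the rate of a step. With harmonic modes the calculation has a barrier of 43.5 kcal/mol in free energy (harmonic, 1 atm) above the reactant at its lowest located minimum at ωB97M-V/def2-TZVP//B3LYP-D3(BJ)/def2-SVP in the gas phase. Changing the standard state gives a barrier of 43.5 kcal/mol in free energy (harmonic, 1 M) above the reactant at its lowest located minimum at ωB97M-V/def2-TZVP//B3LYP-D3(BJ)/def2-SVP in the gas phase. Treating the low modes after Grimme gives a barrier of 42.1 kcal/mol in free energy (low modes after Grimme, 1 atm) above the reactant at its lowest located minimum at ωB97M-V/def2-TZVP//B3LYP-D3(BJ)/def2-SVP in the gas phase. That treatment at the other standard state gives a barrier of 42.1 kcal/mol in free energy (low modes after Grimme, 1 M) above the reactant at its lowest located minimum at ωB97M-V/def2-TZVP//B3LYP-D3(BJ)/def2-SVP in the gas phase.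

Now the other methods, run on those same structures. On the geometries optimised at B3LYP-D3(BJ)/def2-SVP, the saddle point's and those of the minima on both sides, the barrier in electronic energy above the reactant at its lowest located minimum in the gas phase comes to 42.1 kcal/mol at B3LYP-D3(BJ)/def2-SVP, 38.4 kcal/mol at M06-2X/6-31G(d), 42.7 kcal/mol at ωB97X-D/6-311+G(d,p) and 41.6 kcal/mol at ωB97M-V/def2-TZVP. In one comparison, set against B3LYP-D3(BJ)/def2-SVP, M06-2X/6-31G(d)//B3LYP-D3(BJ)/def2-SVP lowers the barrier, counted from the reactant at its lowest located minimum, by 3.7 kcal/mol, both in electronic energy in the gas phase. In the other, set against B3LYP-D3(BJ)/def2-SVP, ωB97X-D/6-311+G(d,p)//B3LYP-D3(BJ)/def2-SVP moves the barrier, counted from the reactant at its lowest located minimum, by 0.6 kcal/mol, which counts as about the same, both in electronic energy in the gas phase.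

That leaves where the step leads. The path has a reaction energy in electronic energy between the minima at the two ends of the path at B3LYP-D3(BJ)/def2-SVP in the gas phase that comes to 0.7 kcal/mol. The step shows a reaction energy in electronic energy between the minima at the two ends of the path at ωB97M-V/def2-TZVP//B3LYP-D3(BJ)/def2-SVP in the gas phase that comes to 1.2 kcal/mol. The calculation adds a reaction energy in electronic energy between the separate, relaxed molecules of the two sides at ωB97M-V/def2-TZVP//B3LYP-D3(BJ)/def2-SVP in the gas phase that comes to 1.2 kcal/mol. The blind forecast of 3.0 kcal/mol for the reaction energy in electronic energy between the separate, relaxed molecules of the two sides at ωB97M-V/def2-TZVP//B3LYP-D3(BJ)/def2-SVP in the gas phase lies 1.8 kcal/mol over the calculated value and counts as a hit.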